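The question is which bonds change in the step `COC(=O)OC/[C:5]([CH2:9]OC(=O)OC)=[O+:3]/[O-:4]>>COC(=O)OC/[C:5](=[CH:9]\OC(=O)OC)[O:3][OH:4]` and what barrier the step carries.

C5 carries two methylene arms, and each arm ends in the oxygen of a methyl carbonate group. C5 is double-bonded to O3, and O3 is bonded to O4; the formal charges stand on these two oxygens, positive on O3 and negative on O4. The reactant is a carbonyl oxide with C5 as its carbon. C9 is the methylene carbon of the arm drawn syn to O4; it bears H9, a second hydrogen and the oxygen of its carbonate group. The product is a hydroperoxide on a carbon-carbon double bond.

The step drawn here, read from left to right, is a 1,4-shift of a hydrogen from the syn alkyl group of a carbonyl oxide to its end oxygen.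

H9 passes from C9 to O4: the H9-C9 bond breaks and the H9-O4 bond forms. C9-C5 rises to a double bond, and C5-O3 drops to a single bond. In the product O4 bears the former H9 and is joined through O3 to C5, and neither oxygen has a formal charge. C9 is now a vinyl carbon bearing one hydrogen and the oxygen of its carbonate group. That group is now an enol carbonate. C5 is the other carbon of the new double bond and bears O3 and the remaining methylene arm.

Nothing was optimised in a solvent model: the gas-phase geometries are kept, and the energy in such a model is computed on them as they are; one level serves throughout, B3LYP-D3(BJ)/def2-SVP, and the energies are electronic; every barrier is taken from the reactant at its lowest located minimum. The barrier of this step is 16.7 kcal/mol in the gas phase, 17.5 kcal/mol in a conductor-like polarizable continuum model of toluene; the shift with the change of medium is +0.8 kcal/mol. Looking at all 62 counted steps of this class, this change of medium moves the barrier by +1.0 kcal/mol in the median; +0.5 kcal/mol to +1.6 kcal/mol covers eight of ten steps; this step belongs to those counted and lies within that span. As for a further step of this class, its barrier in the gas phase plus 1.0 kcal/mol stands for the one in the conductor-like model of toluene; the margin on that is 0.6 kcal/mol, the farthest that the span runs from its median; the margin speaks of the shift alone and leaves open whether the continuum model is right; at 0.6 kcal/mol the margin is over half of the median's 1.0 kcal/mol: the rule says which way the barrier shifts rather than how far. This step's barrier by the rule is 16.7 kcal/mol plus 1.0 kcal/mol, which is 17.7 kcal/mol, while the conductor-like model of toluene gives 17.5 kcal/mol, a distance of 0.2 kcal/mol, inside the margin; with nothing added the gap would be 0.8 kcal/mol.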